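Let us write the step across the board and read it slowly: `Fc1cccc([N:1]=[N+:9]=[N-:4])c1.C/[CH:6]=[CH:2]/[N+](=O)[O-]>>C[C@H:6]1[N:4]=[N:9][N:1](c2cccc(F)c2)[C@@H:2]1[N+](=O)[O-]`. The forecaster reasoned that the nitro group would make the alkene strongly electron poor. The step drawn here, read from left to right, is a 1,3-dipolar cycloaddition of an azide to an alkene. Partner A is `[N-:4]=[N+:9]=[N:1]c1cccc(F)c1`, which bears N1, N4 and N9, and partner B is `C/[CH:6]=[CH:2]/[N+](=O)[O-]`, which bears C2 and C6.

The forecaster expected the controlling orbital contact to be donation from the occupied pi system of partner A into the empty pi orbital of partner B. It reasoned, mistakenly, that the donor orbital would be weighted most heavily on the terminal nitrogen N4; in an azide that orbital is larger on the substituted nitrogen, here N1. It reasoned that the acceptor orbital would be weighted most heavily on C6, the carbon that carries the methyl group and stands remote from the nitro group. The forecaster concluded that N4-C6 should therefore be the shorter of the two forming bonds at the transition state. The forecaster expected N1-C2 to stay noticeably longer, since anionic charge building on C2 should be stabilised by the adjacent nitro group and bond formation there could be delayed. The forecaster judged that an activated partner B and this pairing of ends, matched only in its mistaken picture of the azide, should keep the barrier down. It pictured the partners as still far from their product separations at the transition state, with the alkene only partly pyramidalized. The forecaster concluded that the transition state should be early.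

Now we turn to the other side of the board and look at the computed saddle point, where the reacting atoms form a ring of five. We begin at N1, where the optimised structure has an N1-C2 distance of 2.12 Å at the transition state. The forecast of 2.45 Å for N1-C2 is 0.33 Å longer than the calculated value. For scale, we write beside it an N1-C2 distance of 1.42 Å at the product end of the path. At the terminal nitrogen, the calculation has an N4-C6 distance of 2.02 Å at the transition state. The forecast of 2.10 Å for N4-C6 is 0.08 Å longer than the calculated value and counts as a hit. Its counterpart on the board is an N4-C6 distance of 1.48 Å at the product end of the path.

How far have these bonds come? The charges are IAO charges and the bond orders are of Wiberg's kind, in the IAO basis, at B3LYP-D3(BJ)/def2-SVP. At the saddle point we read N1-C2 with a bond order of 0.33 at the transition state and N4-C6 with a bond order of 0.43. The bonds inside the partners stand at N1-N9 with a bond order of 1.40, C2-C6 with a bond order of 1.44 and N4-N9 with a bond order of 2.06. N1-C2 has covered 32% of the way to its product bond order, and N4-C6 has covered 43% of the way to its product bond order. The two forming bonds have made 38% of their change in bond order on average, and the structure has a synchronicity of 0.85 at the transition state. Between the partners we find a net charge of -0.01 e on partner A at the transition state and a net charge of 0.01 e on partner B at the transition state. Along the path the bonds change in one stage. The blind forecast that the transition state would be early holds: the transition state is early.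

What does it cost to reach this geometry? Here the level is ωB97M-V/def2-TZVP//B3LYP-D3(BJ)/def2-SVP in the gas phase, energies are told in electronic energy and a barrier is measured from the separated molecules, save where something else is named. Each partner pays to take up its saddle-point shape, and the electronic distortion energy of partner B at B3LYP-D3(BJ)/def2-SVP in the gas phase, 9.5 kcal/mol, is smaller than that of partner A, 24.1 kcal/mol. Against that bill we set an electronic interaction energy of -20.9 kcal/mol between the two distorted partners at the transition state at B3LYP-D3(BJ)/def2-SVP in the gas phase. On the orbital side of the board, the gap from the HOMO of partner B to the LUMO of partner A at B3LYP-D3(BJ)/def2-SVP, 6.6 eV, is larger than the gap from the HOMO of partner A to the LUMO of partner B at B3LYP-D3(BJ)/def2-SVP, 4.1 eV. Between the two ends of the step we write a reaction energy of -31.4 kcal/mol at ωB97M-V/def2-TZVP//B3LYP-D3(BJ)/def2-SVP in the gas phase, in electronic energy, between the separate, relaxed molecules of the two sides. Then comes the height of the saddle point itself, and with the saddle point and the minima on both sides kept as optimised at B3LYP-D3(BJ)/def2-SVP, the barrier in electronic energy above the separated molecules in the gas phase comes to 12.8 kcal/mol at B3LYP-D3(BJ)/def2-SVP, 12.3 kcal/mol at PBE0-D3(BJ)/def2-SVP, 16.2 kcal/mol at PBE0-D3(BJ)/def2-TZVP, 21.6 kcal/mol at ωB97X-D/def2-TZVP and 19.1 kcal/mol at ωB97M-V/def2-TZVP. The blind forecast of 14.0 kcal/mol for the barrier in electronic energy above the separated molecules at ωB97M-V/def2-TZVP//B3LYP-D3(BJ)/def2-SVP in the gas phase lies 5.1 kcal/mol under the calculated value.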